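The question is how high the barrier of this step stands, and which number that barrier takes in each kind of energy.

In `CC(=O)[C:5]#[N+:9][N-:7]C.C[C:8]#[C:1]C(F)F>>CC(=O)[c:5]1[n:9][n:7](C)[c:8](C)[c:1]1C(F)F` an acetyl group sits on C5 and a methyl group on N7, the two ends of the chain through N9, while the alkyne carries a difluoromethyl group on C1 and a methyl group on C8. In the product the acetyl-bearing C5 is joined to C1, and the methyl-bearing N7 to C8. The step drawn here, read from left to right, is a 1,3-dipolar cycloaddition of a nitrile imine to an alkyne. Two bonds form, C5-C1 and N7-C8, and they close a ring of five atoms: C5, N9, N7, C8 and C1. No atom leaves, and both partners end up in the one product.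

From the structures one would expect the acetyl group to lower the frontier orbitals of the dipole at C5. The forecaster reasoned that the difluoromethyl group should make C1 the more electron-poor alkyne carbon (probably a mistake, as that is more likely the far carbon, C8), and it judged that this one activating group should give a quick addition from the complex. The forecaster expected a negative reaction energy because pi bonds are traded for sigma bonds. It reasoned that the new five-membered ring should add to that release, and it thought that the dipole should shed its separated charges as well.

Before any number, the frame of reference has to be fixed. Unless something else is named, an energy here is an electronic energy at ωB97M-V/def2-TZVP on geometries from B3LYP-D3(BJ)/def2-SVP in the gas phase and a barrier is counted from the complex of the two partners. The bare electronic energy is the natural place to start, and the calculation gives a 13.3 kcal/mol barrier at ωB97M-V/def2-TZVP//B3LYP-D3(BJ)/def2-SVP in the gas phase, in electronic energy, above the complex of the two partners. The blind forecast of 12.0 kcal/mol for the barrier in electronic energy above the complex of the two partners at ωB97M-V/def2-TZVP//B3LYP-D3(BJ)/def2-SVP in the gas phase came out 1.3 kcal/mol too low, which counts as a hit.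

The same saddle point now goes through the other kinds of energy, one correction at a time. With zero-point energy the step has a 13.2 kcal/mol barrier at ωB97M-V/def2-TZVP//B3LYP-D3(BJ)/def2-SVP in the gas phase, in electronic energy with zero-point energy, above the complex of the two partners. Enthalpy is the next kind, with a 12.3 kcal/mol barrier at ωB97M-V/def2-TZVP//B3LYP-D3(BJ)/def2-SVP in the gas phase, in enthalpy, above the complex of the two partners. Free energy comes after that, starting from a 15.7 kcal/mol barrier at ωB97M-V/def2-TZVP//B3LYP-D3(BJ)/def2-SVP in the gas phase, in free energy (harmonic, 1 atm), above the complex of the two partners. A second treatment of the vibrations yields a 14.6 kcal/mol barrier at ωB97M-V/def2-TZVP//B3LYP-D3(BJ)/def2-SVP in the gas phase, in free energy (low modes after Grimme, 1 atm), above the complex of the two partners. The standard state of a free energy for dissolved species counts each species at unit concentration, a mole in every litre. On that footing the harmonic route shows a 15.7 kcal/mol barrier at ωB97M-V/def2-TZVP//B3LYP-D3(BJ)/def2-SVP in the gas phase, in free energy (harmonic, 1 M), above the complex of the two partners. The second route arrives at a 14.6 kcal/mol barrier at ωB97M-V/def2-TZVP//B3LYP-D3(BJ)/def2-SVP in the gas phase, in free energy (low modes after Grimme, 1 M), above the complex of the two partners.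

What remains is where the step leads once the ring has closed. The step closes with a reaction energy of -107.1 kcal/mol at B3LYP-D3(BJ)/def2-SVP in the gas phase, in electronic energy, between the minima at the two ends of the path. The calculation also reaches a reaction energy of -111.8 kcal/mol at ωB97M-V/def2-TZVP//B3LYP-D3(BJ)/def2-SVP in the gas phase, in electronic energy, between the minima at the two ends of the path. The blind forecast of -72.0 kcal/mol for the reaction energy in electronic energy between the minima at the two ends of the path at ωB97M-V/def2-TZVP//B3LYP-D3(BJ)/def2-SVP in the gas phase came out 39.8 kcal/mol too high.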